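A: In `C[N+:6](=[CH2:9])[CH-:4]/[C:3](C)=[C:8](/C=O)[CH3:10]>>C[N:6]([CH3:9])/[CH:4]=[C:3](/C)[C:8](C=O)=[CH2:10]`, which bonds have to change, and how hard is the step?

B: Start with H10-C10 and H10-C9. H10 sits on C10, the carbon of the methyl group attached to C8, and the drawing puts it on C9, the methylene carbon attached to N6. So H10-C10 breaks and H10-C9 forms. The step drawn here, read from left to right, is a [1,6] shift of hydrogen from a methyl group, cis to the dipole on the far carbon of the vinyl group, to the methylene end of a vinyl azomethine ylide, giving an N-methyl-1-aminodiene.

Now read the atoms between those two ends of the shift, one bond at a time. On the left, C8 and C3 share a double bond, C3 and C4 a single one, and N6 and C9 a double one. On the right, C10-C8 rises to a double bond, C8-C3 drops to a single bond, C3-C4 rises to a double bond, and N6-C9 drops to a single bond. The formal charges also change: the reactant is drawn with a plus on N6 and a minus on C4, and the product is drawn as neutral. C8 bears the aldehyde group, C3 a methyl group and N6 another methyl group.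

That leaves several open questions. Where does H10 stand at the saddle point? How far has each bond travelled? Does H10 change its charge on the way? And how much does the whole step cost?

Take the geometry. The optimised saddle point has lengths of 1.44 Å for H10-C9 and 1.30 Å for H10-C10 at the transition state. For comparison, the two ends of the path have an H10-C10 distance of 1.12 Å at the reactant end of the path and an H10-C9 distance of 1.11 Å at the product end of the path.

To put progress on a scale, we need bond orders, and here charges are IAO charges and bond orders are Wiberg bond orders in the IAO basis, at B3LYP-D3(BJ)/def2-SVP. In the calculation, H10-C9 has covered 40% of the way to its product bond order at the transition state, and H10-C10 has covered 41% of the way to its product bond order. At the transition state, H10-C10 and H10-C9 are about equally far along. This is a central transition state, and the path has a single stage.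

What about the bonds in between? The saddle point carries a C10-C8 bond order of 1.27 at the transition state and a C8-C3 bond order of 1.30, along with a C3-C4 bond order of 1.48 and an N6-C9 bond order of 1.25.

And the moving hydrogen? The calculation assigns a charge of 0.12 e on H10 at the reactant end of the path and a charge of 0.13 e on H10 at the transition state.

Now we can turn to the energy. For this, unless the sentence names something else, read every energy as enthalpy at ωB97M-V/def2-TZVP on geometries from B3LYP-D3(BJ)/def2-SVP in the gas phase and every barrier as measured from the minimum at the reactant end of the path. The climb to the saddle point comes out as a barrier of 4.7 kcal/mol in enthalpy above the minimum at the reactant end of the path at ωB97M-V/def2-TZVP//B3LYP-D3(BJ)/def2-SVP in the gas phase. Where does the step end? The two minima are separated by a reaction energy of -17.9 kcal/mol in enthalpy between the minima at the two ends of the path at ωB97M-V/def2-TZVP//B3LYP-D3(BJ)/def2-SVP in the gas phase.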